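`C[CH:8]=[CH2:9].C[C:1](=O)[O:7]O`

Notes to self on the bond changes. C1-C8 forms, O7-C9 forms, C1-O7 breaks, and C8-C9 drops to a single bond. The whole step is `C[CH:8]=[CH2:9].C[C:1](=O)[O:7]O>>C[C:1](=O)[CH:8](C)[CH2:9][O:7]O`.

Reading the structures: the alkene `[CH2:9]=[CH:8]C` carries a methyl group on C8, and C9 is its methylene end. In `C[C:1](=O)[O:7]O`, C1 is the carbonyl carbon, bonded to a methyl group and to O7, and O7 carries the hydroxyl oxygen. In the product `C[C:1](=O)[CH:8](C)[CH2:9][O:7]O` the acetyl group sits on C8 and the hydroperoxy group hangs from C9 through O7. The two ends of the C1-O7 bond are handed to the two alkene carbons in the same step. At the saddle point the reacting atoms C1, O7, C9 and C8 form a ring of four atoms.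

The saddle point and the minima on both sides were optimised at B3LYP-D3(BJ)/def2-SVP; every other level is a single point on those geometries.

Questions to keep open. How high is the barrier at the geometry's own level? What does each other level give for it? Which way, and by how much, does each level differ from the geometry's own?

Convention for these notes: unless something else is named, an energy here is an electronic energy at B3LYP-D3(BJ)/def2-SVP in the gas phase, and a barrier is counted from the separated molecules.

At the geometry's own level the calculation gives a 47.4 kcal/mol barrier in electronic energy above the separated molecules at B3LYP-D3(BJ)/def2-SVP in the gas phase. With the same basis set, the next level yields a 53.9 kcal/mol barrier in electronic energy above the separated molecules at B3LYP/def2-SVP//B3LYP-D3(BJ)/def2-SVP in the gas phase. Then come the two levels with the other basis set. One of them has a 54.4 kcal/mol barrier in electronic energy above the separated molecules at M06-2X/def2-TZVP//B3LYP-D3(BJ)/def2-SVP in the gas phase. The other comes out with a 52.9 kcal/mol barrier in electronic energy above the separated molecules at ωB97M-V/def2-TZVP//B3LYP-D3(BJ)/def2-SVP in the gas phase.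

Now the shifts against the geometry's own level, in the same order of levels. In electronic energy in the gas phase, the change from B3LYP-D3(BJ)/def2-SVP to B3LYP/def2-SVP//B3LYP-D3(BJ)/def2-SVP raises the barrier, counted from the separated molecules, by 6.5 kcal/mol. In electronic energy in the gas phase, the change from B3LYP-D3(BJ)/def2-SVP to M06-2X/def2-TZVP//B3LYP-D3(BJ)/def2-SVP raises the barrier, counted from the separated molecules, by 7.0 kcal/mol. In electronic energy in the gas phase, the change from B3LYP-D3(BJ)/def2-SVP to ωB97M-V/def2-TZVP//B3LYP-D3(BJ)/def2-SVP raises the barrier, counted from the separated molecules, by 5.5 kcal/mol.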